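`CC[N+:6](=[CH2:4])[O-:2].O=C/[CH:9]=[CH:5]/C(F)(F)F`

We start with the ring of five atoms in which the bonds change: C4, N6, O2, C9 and C5, joined in that order and closed by C4-C5. The step as drawn is `CC[N+:6](=[CH2:4])[O-:2].O=C/[CH:9]=[CH:5]/C(F)(F)F>>CC[N:6]1[CH2:4][C@@H:5](C(F)(F)F)[C@H:9](C=O)[O:2]1`. The step drawn here, read from left to right, is a 1,3-dipolar cycloaddition of a nitrone to an alkene.

On the left we have `[CH2:4]=[N+:6]([O-:2])CC`, where N6 bears the positive charge, O2 bears the negative charge, C4 is a methylene end double-bonded to N6, and an ethyl group is attached to N6. Its partner is `O=C/[CH:9]=[CH:5]/C(F)(F)F`: C5 and C9 share a double bond, C9 bears the formyl group and C5 bears the trifluoromethyl group. We read two new bonds off the drawing: C4-C5 forms and O2-C9 forms. C4-N6 drops to a single bond, and C5-C9 drops to a single bond. N6 and O2 stay bonded on both sides of the drawing. On the right, `CC[N:6]1[CH2:4][C@@H:5](C(F)(F)F)[C@H:9](C=O)[O:2]1` holds all five atoms in one ring, with the ethyl group on N6, the trifluoromethyl group on C5 and the formyl group on C9. In that ring C4 is bonded to N6 and C5, and C9 is bonded to C5 and O2. The transition state we follow is exo, with the formyl group s-cis to the reacting C5-C9 double bond.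

What is open is the sequence of events along the path, so we walk it from the reactant end. We fix our conventions now: the setting, unless another is named: electronic energy, B3LYP-D3(BJ)/def2-SVP, the gas phase, with a barrier measured from the complex of the two partners. Alongside that, the bond orders are of Wiberg's kind, in the IAO basis and the charges are IAO charges.

Our eyes go to the two forming bonds, C4-C5 and O2-C9. Once 2% of the stretch of the path in which the bonds change lies behind, the electronic energy at B3LYP-D3(BJ)/def2-SVP in the gas phase has come to 2.5 kcal/mol above the complex of the two partners; C4-C5 measures 2.62 Å (bond order 0.09), O2-C9 measures 2.52 Å (0.08).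

Where does the transition state lie? 43% of the stretch of the path in which the bonds change lies before the transition state. This saddle point carries a barrier that comes to 9.1 kcal/mol above the complex of the two partners, in electronic energy at B3LYP-D3(BJ)/def2-SVP in the gas phase. Beside it stands a barrier that comes to 13.0 kcal/mol above the complex of the two partners, in electronic energy at ωB97M-V/def2-TZVP//B3LYP-D3(BJ)/def2-SVP in the gas phase.

How far have the two forming bonds come there? The two forming bonds have made 38% of their change in bond order at the transition state, on average: by that measure (under 40% early, over 60% late) it is early; where it lies on the way, in per cent of the stretch, is another measure. Which of them has come further at the transition state? At the transition state, O2-C9 is less advanced than C4-C5.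

And do the two bonds change together or one after the other? Along the path O2-C9 lags behind C4-C5. C4-C5 is half changed at 44% of the stretch of the path in which the bonds change, and O2-C9 is half changed at 67% of that stretch. The path runs in one stage.

The atoms to watch now are C4, C5, O2 and C9. Once 74% of the stretch of the path in which the bonds change lies behind, the electronic energy at B3LYP-D3(BJ)/def2-SVP in the gas phase has come to 1.7 kcal/mol above the complex of the two partners; C4-C5 measures 1.63 Å (bond order 0.86), O2-C9 measures 1.97 Å (0.56). The path goes on beyond the point at 74% of that stretch: the energy there is still 19.7 kcal/mol above the minimum at the product end of the path. The calculation gives a reaction energy of -18.0 kcal/mol between the minima at the two ends of the path, in electronic energy at B3LYP-D3(BJ)/def2-SVP in the gas phase.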